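What does this step do to its atoms, and how far apart do its barriers lie at two kinds of calculation?

Start with the drawing, `C[C:6](/[CH:7]=[CH:1]/C1CC1)=[N+:8]=[N-:3]>>C[C:6]1=[CH:7][C@H:1](C2CC2)[N:3]=[N:8]1`: C6, the inner carbon of the diazo group, carries a methyl group, C1 carries a cyclopropyl group and one hydrogen, and C7 between them bears one hydrogen. The step drawn here, read from left to right, is a 1,5-electrocyclisation of a vinyldiazo compound to a 3H-pyrazole. The reactant is an open chain running C1, C7, C6, N8, N3, with a formal positive charge on N8 and a formal negative charge on N3. The new bond C1-N3 joins the two ends of that chain, and a five-membered ring closes. C1-C7 drops to a single bond, C7-C6 rises to a double bond, and C6-N8 drops to a single bond. The product carries no formal charges, and C1 is a stereocentre bearing N3.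

Geometries from B3LYP-D3(BJ)/def2-SVP; on them electronic energies in the gas phase, barriers from the reactant at its lowest located minimum. This step's barrier reads 24.0 kcal/mol at B3LYP-D3(BJ)/def2-SVP and 23.7 kcal/mol at B3LYP-D3(BJ)/def2-TZVP, a move by -0.3 kcal/mol. The moves of 99 steps computed alike in its class have the median +0.1 kcal/mol; eight of ten of those steps lie between -0.5 kcal/mol and +0.4 kcal/mol: this step lies inside that span. The class's median move, +0.1 kcal/mol, is slight, and the allowance is what counts; for a next step of this class computed alike, add the class's median to its barrier at B3LYP-D3(BJ)/def2-SVP and allow 0.6 kcal/mol either way for the barrier at B3LYP-D3(BJ)/def2-TZVP: eight of ten or more of the counted steps lay inside. Left as they are, this step's two barriers are 0.3 kcal/mol apart; the class's median added gives a sum of 24.1 kcal/mol, 0.4 kcal/mol away: within the allowance; on this step the median added makes the miss larger, not smaller. The 99 steps counted do not include this step.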